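Notes to self on the methoxyfuran plus divinyl ketone cycloaddition, exo, s-cis. What the forecaster could see: the drawn structures, the list of bonds that change, the level and the medium. What it could see nothing of: any number from the calculation. The reaction as drawn is `CO[c:6]1o[cH:9][cH:2][cH:8]1.C=CC(=O)[CH:1]=[CH2:3]>>C=CC(=O)[C@H:1]1[C@@:6]2(OC)O[C@H:9]([CH:2]=[CH:8]2)[CH2:3]1`. For naming, partner A is `CO[c:6]1[cH:8][cH:2][cH:9]o1`, which bears C2, C6, C8 and C9, and partner B is `C=CC(=O)[CH:1]=[CH2:3]`, which bears C1 and C3. Reading the drawing: C6 carries the methoxy group and sits next to the ring oxygen, C9 is the other carbon next to that oxygen. C3 is the methylene end of one vinyl arm, C1 is the carbon next to the carbonyl group. C6-C1 forms and C9-C3 forms, and the ring oxygen ends up as a bridge in the bicyclic product. The reacting atoms form a ring of six atoms at the saddle point.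

Now the reasoning from structures alone. The forecaster reasoned that the methoxy group pushes electron density into the ring and that C9 should be the carbon most ready to give it away. It reasoned that the ketone pulls density out of its vinyl arm, so that C3 should be the site most ready to take it. The forecaster concluded that charge would flow mainly from C9 to C3 and that this bond should be the more advanced of the two at the transition state. The contact from C6 to C1 was expected to stay much longer. On the barrier, the forecaster argued that the two partners suit each other in their electron demand, so that the climb should be moderate for a cycloaddition of a furan. It also expected long bonds and a ring only partly puckered at the transition state, and it thought that the release of energy would be enough to make the transition state look like the reactants.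

On to the optimised saddle point, geometry before anything else. It has a single imaginary frequency of 420i cm-1. The bond at the methoxy-bearing carbon comes out with C6-C1 measuring 2.78 Å at the transition state. On that distance, the forecast of 2.70 Å for C6-C1 was 0.08 Å too short, which counts as a hit. The other new bond appears with C9-C3 measuring 1.91 Å. The forecast of 2.05 Å for C9-C3 was 0.14 Å too long, which counts as a hit. For reference, the finished adduct has C6-C1 measuring 1.61 Å at the product end of the path and C9-C3 measuring 1.56 Å.

The motion along the imaginary mode is worth keeping in the notes: C9-C3 makes up 94% of the stretching of the two forming bonds in the imaginary mode. As for the whole path, the path runs in two stages through a single transition state, with no minimum between them.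

Energies next, with the convention fixed once: energies are given in electronic energy at ωB97M-V/def2-TZVP//B3LYP-D3(BJ)/def2-SVP in the gas phase, unless something else is named, and a barrier is counted from the separated molecules. The two partners each have to be bent into shape, and the electronic distortion energy of partner B at B3LYP-D3(BJ)/def2-SVP in the gas phase, 11.9 kcal/mol, is smaller than that of partner A, 14.4 kcal/mol. Against that cost stands an electronic interaction energy of -20.5 kcal/mol between the two distorted partners at the transition state at B3LYP-D3(BJ)/def2-SVP in the gas phase. The overall balance of the step is a reaction energy in electronic energy between the separate, relaxed molecules of the two sides at ωB97M-V/def2-TZVP//B3LYP-D3(BJ)/def2-SVP in the gas phase that comes to -17.8 kcal/mol. The height of the saddle point depends on the functional and basis used for the single point: the barrier in electronic energy above the separated molecules in the gas phase, always with the saddle point and the minima on both sides as optimised at B3LYP-D3(BJ)/def2-SVP, comes to 5.7 kcal/mol at B3LYP-D3(BJ)/def2-SVP, 14.4 kcal/mol at B3LYP/6-31G(d), 9.3 kcal/mol at B3LYP-D3(BJ)/def2-TZVP, 8.5 kcal/mol at M06-2X/6-31G(d) and 12.1 kcal/mol at ωB97M-V/def2-TZVP. For the barrier itself, the blind forecast of 13.5 kcal/mol for the barrier in electronic energy above the separated molecules at ωB97M-V/def2-TZVP//B3LYP-D3(BJ)/def2-SVP in the gas phase was 1.4 kcal/mol too high, which counts as a hit.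

Last question in these notes: how far along the bonds are at the saddle point. Definitions for this part: charges are IAO charges and bond orders are Wiberg bond orders in the IAO basis, at B3LYP-D3(BJ)/def2-SVP. Bond by bond, C9-C3 has made 56% of its change in bond order at the transition state, and C6-C1 has made 12% of its change in bond order. Averaging over them, on average the two forming bonds stand at 34% of their change in bond order. Charge has also moved between the fragments, since partner A has given up 0.32 e of charge at the transition state. Where the saddle point lies on the way: the blind forecast that the transition state would be early holds: the transition state is early.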